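Picture yourself in the forecaster's seat. What could it see? Only the drawn reactant `O[c:1]1[cH:8][nH:3][cH:9][n:4]1`, the drawn product `O[C@@H]1[C-]=[NH+]C=N1`, the bonds that change, and the question asked. What could it not see? Any energy, any distance, any bond order from the calculation.

Read the structures with me. The reactant is a five-membered ring of three carbons and two nitrogens. C1 carries the hydroxyl group and is joined to C8 and to N4. C8 carries H8 and is joined to N3, which bears its own hydrogen. C9 sits between the two nitrogens. In the product the former H8 stands on C1, which now has four single bonds, while C8 is drawn with a negative formal charge beside a positively charged N3. The bookkeeping is short. C1-H8 forms. C8-H8 breaks. C1, C8 and H8 are the only reacting atoms, so the transition state holds a ring of three atoms.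

How did the forecaster go on from there? The forecaster reasoned that H8 would have to bridge both carbons in a tight three-centre arrangement. It expected the product to be costly, since the ring would give up its cyclic conjugation and C8 would be left with a negative charge that N3 could take up only in part. The forecaster thought that the hydroxyl group on C1 would give the arriving hydrogen no help. It also argued that the ring nitrogens could not support the bridging hydrogen, since they would stand outside the three-centre bonding. The forecaster mistakenly held that a hydrogen with one spherical orbital should share it poorly between two carbons, when in fact such an orbital overlaps well with both at once. From all this it expected a very costly climb. The forecaster inferred that a product so high in energy should pull the saddle point toward the product side, and that the new bond to C1 should already be the shorter of the two bridging contacts.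

Now to the calculation, geometry to begin with. The starting structure has a C8-H8 distance of 1.08 Å at the reactant end of the path. At the saddle point the calculation gives 1.24 Å for C1-H8 and 1.48 Å for C8-H8 at the transition state. The bond that is made ends as a C1-H8 distance of 1.12 Å at the product end of the path. The saddle point carries a single imaginary frequency of 842i cm-1. Which of the two stretches moves in that mode? Of the stretching of the two forming and breaking bonds in the imaginary mode, C8-H8 makes up 78%.

How far have the bonds come? A word on definitions: charges are IAO charges and bond orders are Wiberg bond orders in the IAO basis, at B3LYP-D3(BJ)/def2-SVP. The calculation finds a bond order of 0.57 for C1-H8 at the transition state and a bond order of 0.31 for C8-H8. In terms of progress, the two forming and breaking bonds have made 67% of their change in bond order on average. On the sequence, C8-H8 and C1-H8 are about equally far along at the transition state, and the path runs in one stage. And the migrating hydrogen itself? The calculation has H8 with a charge of 0.16 e at the reactant end of the path and then H8 with a charge of 0.20 e at the transition state.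

Only now do you need energies, and their convention: what follows is electronic energy at ωB97M-V/def2-TZVP on geometries from B3LYP-D3(BJ)/def2-SVP in the gas phase wherever nothing else is named, with each barrier counted from the minimum at the reactant end of the path. The calculation gives a barrier of 64.9 kcal/mol in electronic energy above the minimum at the reactant end of the path at ωB97M-V/def2-TZVP//B3LYP-D3(BJ)/def2-SVP in the gas phase. For the whole step it gives a reaction energy of 57.1 kcal/mol in electronic energy between the minima at the two ends of the path at ωB97M-V/def2-TZVP//B3LYP-D3(BJ)/def2-SVP in the gas phase.

That leaves the guesses, one at a time. On where the saddle point lies: the blind forecast that the transition state would be late holds: the saddle point is late. On the forming bond: the blind forecast of 1.36 Å for C1-H8 at the transition state came out 0.12 Å too long, which counts as a hit. On the breaking bond: the forecast of 1.43 Å for C8-H8 came out 0.05 Å too short, which counts as a hit. On the height of the climb: the blind forecast of 74.0 kcal/mol for the barrier in electronic energy above the minimum at the reactant end of the path at ωB97M-V/def2-TZVP//B3LYP-D3(BJ)/def2-SVP in the gas phase came out 9.1 kcal/mol too high.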